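`COC(=O)[C:8](C#N)=[N+:3]=[N-:9].C/[CH:1]=[CH:7]/C#N`

The diazo carbon C8 of `COC(=O)[C:8](C#N)=[N+:3]=[N-:9]` carries an ester group and a cyano group, and the alkene `C/[CH:1]=[CH:7]/C#N` has a methyl group on C1 and a cyano group on C7. The two ends of the diazo unit are C8 and N9, and the two alkene carbons are C1 and C7. In the product `COC(=O)[C@:8]1(C#N)[N:3]=[N:9][C@@H:7](C#N)[C@@H:1]1C`, C8 is joined to C1 and N9 to C7, and a five-membered ring closes through C8, N3, N9, C7 and C1. Within this one step, C8-C1 forms, N9-C7 forms, C8-N3 drops to a single bond and C1-C7 drops to a single bond. At the saddle point, the reacting atoms make up a ring of five atoms.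

The saddle point and the minima on both sides were optimised at B3LYP-D3(BJ)/def2-SVP, in the gas phase. The other levels discussed here are single points on those structures. This case therefore raises questions about one saddle point and three levels. How high is the barrier at the level of the optimisation, and what is the reaction energy there? What do the other two levels give, and how large is the shift in the barrier at each?

For the discussion that now begins, barriers are counted from the separated molecules; unless something else is named they are given in electronic energy, in the gas phase, at B3LYP-D3(BJ)/def2-SVP. The calculation gives a 17.8 kcal/mol barrier in electronic energy above the separated molecules at B3LYP-D3(BJ)/def2-SVP in the gas phase. For the step as a whole, it gives a reaction energy of -14.7 kcal/mol in electronic energy between the separate, relaxed molecules of the two sides at B3LYP-D3(BJ)/def2-SVP in the gas phase.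

Take next the level that carries the same basis set. On those geometries, the calculation yields a 27.7 kcal/mol barrier in electronic energy above the separated molecules at B3LYP/def2-SVP//B3LYP-D3(BJ)/def2-SVP in the gas phase. Beside that barrier stands a reaction energy of -5.7 kcal/mol in electronic energy between the separate, relaxed molecules of the two sides at B3LYP/def2-SVP//B3LYP-D3(BJ)/def2-SVP in the gas phase. Set against B3LYP-D3(BJ)/def2-SVP, B3LYP/def2-SVP//B3LYP-D3(BJ)/def2-SVP raises the barrier, counted from the separated molecules, by 9.9 kcal/mol, both in electronic energy in the gas phase.

The remaining level brings another functional and another basis set. On the same geometries, the calculation arrives at a 25.3 kcal/mol barrier in electronic energy above the separated molecules at ωB97X-D/def2-TZVP//B3LYP-D3(BJ)/def2-SVP in the gas phase. Beside that barrier stands a reaction energy of -16.9 kcal/mol in electronic energy between the separate, relaxed molecules of the two sides at ωB97X-D/def2-TZVP//B3LYP-D3(BJ)/def2-SVP in the gas phase. Set against B3LYP-D3(BJ)/def2-SVP, ωB97X-D/def2-TZVP//B3LYP-D3(BJ)/def2-SVP raises the barrier, counted from the separated molecules, by 7.6 kcal/mol, both in electronic energy in the gas phase.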